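The groups at the reacting atoms stand in the drawn reaction: `CS[C:5](=O)[O:1]/[CH:2]=[CH:4]\[CH:9]=[N:7]\C>>CS[C:5](=O)[N:7](C)/[CH:9]=[CH:4]\[CH:2]=[O:1]`. As drawn, from left to right, this step is a 1,5-shift of an acyl group from oxygen to nitrogen. In the reactant, C5 is a carbonyl carbon that carries a methylthio group and is bonded to O1. O1 stands on the vinyl carbon C2, and C2 and C4 each bear one hydrogen. The double bond between C2 and C4 is drawn cis, with O1 and C9 on the same side. C4 is joined by a single bond to C9, which bears one hydrogen and is double-bonded to N7. N7 is an imine nitrogen with a methyl group, drawn trans to C4. In the product, N7 has three carbon substituents: C5, C9 and its methyl group. C2 is an aldehyde carbon, with one hydrogen and O1 as its carbonyl oxygen. The double bond between C9 and C4 is drawn cis, with N7 and C2 on the same side. Between the two structures, N7-C5 forms and O1-C5 breaks. C2-O1 rises to a double bond, C4-C2 drops to a single bond, C9-C4 rises to a double bond and N7-C9 drops to a single bond. The structures are the gas-phase ones throughout, and a solvent model is laid on them in single-point calculations; each barrier stands above the reactant at its lowest located minimum; all barriers rest on electronic energies from B3LYP-D3(BJ)/def2-SVP. The barrier of this step is 12.0 kcal/mol in the gas phase, 11.0 kcal/mol in a conductor-like polarizable continuum model of toluene, and the shift is -1.0 kcal/mol. Among the steps counted for the class, 155 in all, this change of medium moves the barrier by -0.9 kcal/mol in the median; -1.5 kcal/mol to -0.2 kcal/mol covers eight of ten steps; this step belongs to those counted and lies within that span. As for a further step of this class, take 0.9 kcal/mol off the value in the gas phase, and the result estimates that step's barrier in the conductor-like model of toluene; the margin on that is 0.7 kcal/mol, the span's greatest distance from the median; what the margin covers is the shift's spread among the counted steps, not a model's error; at 0.7 kcal/mol the margin is over half of the median's 0.9 kcal/mol: the rule says which way the barrier shifts rather than how far. Taking this step as the case, 12.0 kcal/mol less 0.9 kcal/mol is 11.1 kcal/mol, beside 11.0 kcal/mol computed in the conductor-like model of toluene; the gap, 0.1 kcal/mol, lies inside the margin; with nothing taken off the gap would be 1.0 kcal/mol.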